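Start with what the drawing shows. In `COc1ccc(/[C:5](C)=[S+:1]/[O-:8])cc1`, C5 carries a para-methoxyphenyl ring and a methyl group. C5 is double-bonded to S1, which bears a formal positive charge, and S1 holds O8, which bears a formal negative charge. The partner is `FC(F)(F)[C:9]#[CH:2]`, with a triple bond between C9 and C2: C9 carries the trifluoromethyl group and C2 carries a hydrogen.

What has to be settled first? The two ends of the C5, S1, O8 unit can meet the two ends of the triple bond in two orientations, and the drawing leaves that choice open. On the path named substituted carbon at carbon, C5-C9 and O8-C2 form, and the step is `COc1ccc(/[C:5](C)=[S+:1]/[O-:8])cc1.FC(F)(F)[C:9]#[CH:2]>>COc1ccc([C@:5]2(C)[S:1][O:8][CH:2]=[C:9]2C(F)(F)F)cc1`. On the path named substituted carbon at oxygen, C5-C2 and O8-C9 form, and the step is `COc1ccc(/[C:5](C)=[S+:1]/[O-:8])cc1.FC(F)(F)[C:9]#[CH:2]>>COc1ccc([C@:5]2(C)[S:1][O:8][C:9](C(F)(F)F)=[CH:2]2)cc1`. In each, two bonds form, C5-S1 drops to a single bond, C9-C2 drops to a double bond, and the drawn product holds a five-membered ring.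

What would one expect from the structures alone? The forecaster reasoned, probably wrongly, that the aryl and methyl groups would concentrate electron density on C5; such donors tend to push π density away from the carbon that bears them. It reasoned that C5 would therefore be the nucleophilic end of the unit, which is probably also mistaken, as that end is more likely O8. The forecaster argued that the trifluoromethyl group would pull density out of the triple bond. It expected that C2 would be the most electrophilic site of the alkyne. On those premises, the forecaster judged that joining C5 to C2 would be the better match, with O8 going to C9 in the same event. It reasoned that the other orientation would force C5, already bearing two groups, toward the carbon that holds the trifluoromethyl group. The forecaster expected that the substituted carbon at oxygen path would have the lower barrier. The forecaster also guessed a definite size for the gap between the two barriers.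

Energies are given in electronic energy at ωB97M-V/def2-TZVP//B3LYP-D3(BJ)/def2-SVP in the gas phase, unless something else is named, and a barrier is counted from the separated molecules. The blind forecast that the substituted carbon at oxygen path would have the lower barrier does not hold: the barrier in electronic energy above the separated molecules at ωB97M-V/def2-TZVP//B3LYP-D3(BJ)/def2-SVP in the gas phase on the substituted carbon at oxygen path, 18.5 kcal/mol, is higher than that on the substituted carbon at carbon path, 16.2 kcal/mol. On the size of the gap, the blind forecast of 3.5 kcal/mol for the gap by which the substituted carbon at oxygen path would lie below the other, both barriers taken in electronic energy above the separated molecules at ωB97M-V/def2-TZVP//B3LYP-D3(BJ)/def2-SVP in the gas phase, came out 5.8 kcal/mol too large.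

What do the two saddle points look like? In both, the reacting atoms form a ring of five atoms, and the questions are the same for each: how long are the two new bonds, and how far have they come? Bond orders are Wiberg bond orders in the IAO basis, at B3LYP-D3(BJ)/def2-SVP. The first structure shows 2.42 Å for C5-C9 and 1.97 Å for O8-C2 at the transition state of the substituted carbon at carbon path. How far have these two bonds come? C5-C9 stands at 24% of its change in bond order, and O8-C2 stands at 33% of its change in bond order.

The other orientation needs the same two answers. Its optimised structure has 2.26 Å for C5-C2 and 2.07 Å for O8-C9 at the transition state of the substituted carbon at oxygen path. And the progress of those two bonds? C5-C2 stands at 31% of its change in bond order, and O8-C9 stands at 29% of its change in bond order.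

Where do these saddle points stand along their paths? The transition state is early in both paths.

What remains is to set the two barriers side by side. The barrier in electronic energy above the separated molecules at ωB97M-V/def2-TZVP//B3LYP-D3(BJ)/def2-SVP in the gas phase of the substituted carbon at carbon path lies 2.3 kcal/mol below that of the substituted carbon at oxygen path. As the calculation stands, the substituted carbon at carbon path is favoured over the substituted carbon at oxygen path, of the paths computed.

And the two products, each with its own ring? The reaction energy in electronic energy between the separate, relaxed molecules of the two sides at ωB97M-V/def2-TZVP//B3LYP-D3(BJ)/def2-SVP in the gas phase on the substituted carbon at carbon path, -54.1 kcal/mol, is lower than that on the substituted carbon at oxygen path, -51.5 kcal/mol.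

One last question for a sceptic is whether the barriers depend on the method of the calculation. The barrier in electronic energy above the separated molecules at B3LYP-D3(BJ)/def2-SVP in the gas phase on the substituted carbon at carbon path, 5.7 kcal/mol, is lower than that on the substituted carbon at oxygen path, 9.7 kcal/mol.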